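`C[CH:10]=[O:1].C[N:7](C)[C:8](=O)O>>C[CH:10]([O:1][C:8](=O)O)[N:7](C)C` is the first reaction of the present case, and `N[CH-:5][NH+:4]=[CH2:3].O[CH3:2]>>N[CH2:5][NH:4][CH2:3][CH2:2]O` is the second. Each is best read atom by atom, from the labels on the drawing to the bonds that those labels pick out.

The first reaction begins with acetaldehyde, `C[CH:10]=[O:1]`, and dimethylcarbamic acid, `C[N:7](C)[C:8](=O)O`. In the aldehyde, C10 carries a methyl group and a hydrogen, and a double bond joins it to O1. In the acid, N7 carries two methyl groups and is bonded to C8, and C8 bears a doubly bonded oxygen and a hydroxyl group. The bond N7-C10 forms, which places the dimethylamino nitrogen on the aldehyde carbon. The bond C8-O1 forms in the same step, joining the aldehyde oxygen to the carbon of the acid. The bond N7-C8 breaks, and the nitrogen parts from the carbon that held it at the start. C10-O1 drops to a single bond.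

The drawn product is `C[CH:10]([O:1][C:8](=O)O)[N:7](C)C`. Here C10 carries its methyl group, its hydrogen, the dimethylamino group and O1, and O1 leads on to C8, which still bears its doubly bonded oxygen and its hydroxyl group. Counting neighbours makes the change plain. C10 has three at the start and four at the end, and O1 goes from one neighbour to two. C8 has three neighbours on both sides of the arrow, with O1 standing where N7 stood. N7 also has three on both sides, with C10 standing where C8 stood. The reacting atoms O1, C10, N7 and C8 form a ring of four atoms at the transition state.

Each barrier is counted from the separated molecules; all stand at ωB97M-V/def2-TZVP on geometries from B3LYP-D3(BJ)/def2-SVP in the gas phase. Temperature 298.15 K; zero-point and thermal terms from a frequency calculation at B3LYP-D3(BJ)/def2-SVP. The first reaction's barrier in kcal/mol: electronic energy 34.3; with zero-point energy 36.7; enthalpy 35.2; free energy (harmonic, 1 atm) 51.0; free energy (low modes after Grimme, 1 M) 48.9.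

The second reaction begins with `N[CH-:5][NH+:4]=[CH2:3]` and methanol, `O[CH3:2]`. The partner of methanol is drawn with formal charges on neighbouring atoms. N4 bears a plus charge and a hydrogen, and C5 bears a minus charge, a hydrogen and an amino group. A methylene end, C3, is doubly bonded to N4. The two formal charges cancel, and the molecule as a whole is neutral. In methanol, C2 carries the hydroxyl group and three hydrogens, and H2 is the one of them that moves. The bond C2-C3 forms, linking the carbon of methanol to the methylene end. The bond C2-H2 breaks and C5-H2 forms, which carries H2 from the carbon of methanol to the carbon drawn with the minus charge. C3-N4 drops to a single bond.

The drawn product is `N[CH2:5][NH:4][CH2:3][CH2:2]O`, an open chain that runs from the amino group through C5, N4, C3 and C2 to the hydroxyl group. All of its atoms are drawn uncharged. C5 now bears two hydrogens, one of them the former H2, and C3 bears the two hydrogens of the former methylene end. N4 keeps its hydrogen and its three neighbours. Counting neighbours again, C3 and C5 each go from three to four, while C2 has four on both sides of the arrow, with C3 standing where H2 stood. The reacting atoms C2, C3, N4, C5 and H2 form a ring of five atoms at the transition state.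

The barrier of the second reaction, kind by kind, in kcal/mol: 35.4 (electronic energy), 34.9 (with zero-point energy), 33.9 (enthalpy), 46.2 (free energy, harmonic, 1 atm), 44.4 (free energy, low modes after Grimme, 1 M). From 1 atm to 1 M both free-energy barriers fall by 1.9 kcal/mol at 298.15 K (RT ln 24.46): in each reaction two molecules become one saddle point. The low modes' treatment after Grimme moves the first reaction's barrier by -0.2 and the second's by +0.1 kcal/mol in the last step, apart from the standard state.

The two drawings share one motif: a carbon doubly bonded to a heteroatom at the start is singly bonded to it at the end, to oxygen in the first reaction and to nitrogen in the second. Each product is an open chain, with a hydroxyl group at its far end. The drawings part in what travels. In the first reaction a dimethylamino group passes from one carbon to another, and the new links are carbon to nitrogen and carbon to oxygen. In the second reaction a hydrogen passes from one carbon to another, and the new links are carbon to carbon and carbon to hydrogen. Formal charges appear in the starting materials of the second reaction alone. Where the bonds to hydrogen sit in the two drawings is the point of the pairing: in the second reaction a hydrogen is among the atoms whose bonds form or break, in the first reaction none is; both start from two molecules and end as one; the two are paired because their electronic barriers lie within 5.0 kcal/mol, their heavy atoms within three, they share no molecule and are not of one class. The second reaction's barrier is the higher by 1.1 kcal/mol in electronic energy and the lower by 4.5 kcal/mol in free energy (low modes after Grimme, 1 M): the two have changed places. Zero-point energy gives +2.9, the step to enthalpy -0.5, the step to free energy +3.5 and the last step -0.3 kcal/mol to the first reaction's barrier less the second's; a plus raises the first reaction's barrier against the second's. The largest of the four parts is that of the step to free energy; in 42 of every 100 pairs of this kind (a hydrogen at the changing bonds in one reaction alone; both from two molecules to one) chosen as this one is, computed alike, in which one step leads at all, the same step leads. Going from enthalpy to free energy (harmonic, 1 atm) moves the first reaction's barrier by +15.8 and the second reaction's by +12.3 kcal/mol: the first reaction's step is the higher by 3.5 kcal/mol. The first reaction: translation +10.8, rotation +5.8, vibrations -0.8 kcal/mol: together the step of +15.8 kcal/mol from enthalpy to free energy (harmonic, 1 atm). The second reaction's step from enthalpy to free energy (harmonic, 1 atm), +12.3 kcal/mol, by its parts: +10.4 from translation, +4.6 from rotation, -2.7 kcal/mol from vibrations. The gap between the two steps comes from the vibrations, 1.9 kcal/mol, and, the same way, from the motion of whole molecules (translation and rotation), 1.6 kcal/mol; the larger of the two differences comes from the vibrations in 17 of 100 pairs of this kind in which this step leads. As in 67 of 100 pairs of this kind, the reaction with a hydrogen among the atoms whose bonds form or break has the lower zero-point step; this share is counted over all pairs of the kind, and asks only which zero-point step is the lower.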